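Bonds to make, in `O=C1CC[N+:2](=[CH2:9])[N-:3]1.COC[C:6]#[CH:8]>>COC[C:6]1=[CH:8][N:3]2C(=O)CC[N:2]2[CH2:9]1`: C9-C6 and N3-C8 form, C9-N2 drops to a single bond, and C6-C8 goes from triple to double. The step drawn here, read from left to right, is a 1,3-dipolar cycloaddition of an azomethine imine to an alkyne. The first molecule, `[CH2:9]=[N+:2]1CCC(=O)[N-:3]1`, is a five-membered ring of a carbonyl carbon, two methylene carbons, N2 and N3. N2 carries the positive formal charge and a double bond to the exocyclic methylene carbon C9; N3 carries the negative formal charge and is bonded to the carbonyl carbon. The second molecule, `[CH:8]#[C:6]COC`, is a terminal alkyne: C8 carries one hydrogen and C6 carries the methoxymethyl group. The methylene end of the first molecule therefore meets the substituted alkyne carbon, and the negatively charged nitrogen meets the terminal one. The product, `COC[C:6]1=[CH:8][N:3]2C(=O)CC[N:2]2[CH2:9]1`, has a new five-membered ring made of C6, C8, N3, N2 and C9, fused to the old ring through the two nitrogens, and it has no formal charges. N3 now has three neighbours: N2, C8 and the carbonyl carbon. N2 also has three: N3, C9 and a methylene carbon of the old ring. One level serves throughout, B3LYP-D3(BJ)/def2-SVP, and the energies are electronic; every structure stays as optimised in the gas phase; a solvent model changes the energy alone; each barrier stands above the separated molecules. This step's barrier stands at 9.5 kcal/mol in a conductor-like polarizable continuum model of acetonitrile and at 8.9 kcal/mol in the SMD (solvation model based on density) continuum model of acetonitrile, and the shift is -0.6 kcal/mol. Looking at all 207 counted steps of this class, the same change of model shifts the barrier by -0.7 kcal/mol in the median, and by -1.3 kcal/mol to -0.3 kcal/mol in eight of ten; this step, itself counted, lies within that span. With a further step of the class in view, take 0.7 kcal/mol off its barrier in the conductor-like model of acetonitrile to estimate the one in the SMD model of acetonitrile; the margin that goes with the estimate is 0.6 kcal/mol (so far does the span reach from its median); the margin speaks of the shift alone and leaves open whether either model is right; with 0.6 kcal/mol of margin on 0.7 kcal/mol, eight cases of ten share the sign of the shift, while its size runs from -1.3 kcal/mol to -0.3 kcal/mol. This step's barrier by the rule is 9.5 kcal/mol less 0.7 kcal/mol, which is 8.8 kcal/mol, beside 8.9 kcal/mol computed in the SMD model of acetonitrile, and that leaves 0.1 kcal/mol, inside the margin; had nothing been taken off, 0.6 kcal/mol would lie between the two.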